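`[CH2:9]=[CH2:1].[H]/N=[C:5](/[NH2:7])[CH3:3]`

A methyl group, C3, sits on the amidine carbon C5, and on that same carbon sits N7 with its hydrogen H7: `[CH2:9]=[CH2:1].[H]/N=[C:5](/[NH2:7])[CH3:3]>>[CH3:9][CH2:1][CH3:3].N=[C:5]=[NH:7]`. The carbon C5 also has a double bond to its other nitrogen. The other partner offers two plain methylene ends, C1 and C9, joined by a double bond. No atom on either side carries a formal charge. Reading the labels across the arrow, H7 has to pass from N7 to C9, and C3 has to pass from C5 to C1. Two bonds must form, H7-C9 and C3-C1, and two must break, N7-H7 and C3-C5. C5-N7 rises to a double bond and C1-C9 drops to a single bond. The reacting atoms form a ring of six atoms at the transition state.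

The forecaster reasoned that a methyl group passing between two carbons would be very costly, because a carbon would have no low-lying way to bridge two centres as a hydrogen would. The barrier should be enormous, well above ordinary pericyclic steps. Hydrogen should move much more readily than carbon, so the two halves of the transfer should run badly out of step. The forecaster expected C3-C5 to change before C3-C1, which should close only beyond the saddle point. The transition state should then be late, and the single barrier should hide two distinct stages of the path.

In the calculation, the level is B3LYP-D3(BJ)/def2-SVP in the gas phase and the energies are given in electronic energy, unless something else is named; a barrier is counted from the complex of the two partners, and by bond order is meant the Wiberg bond order in the IAO basis.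

Where along the path does the top of the climb lie? The transition state comes at 45% of the stretch of the path in which the bonds change. The atoms to watch at that top are H7 and C3. At 45% of the stretch of the path in which the bonds change the electronic energy at B3LYP-D3(BJ)/def2-SVP in the gas phase is 92.7 kcal/mol above the complex of the two partners, with H7-C9 at 1.16 Å (bond order 0.76), C3-C1 at 2.10 Å (0.45), N7-H7 at 1.78 Å (0.16), C3-C5 at 1.76 Å (0.64). The blind forecast that the transition state would be late holds: judged by how far the bond changes have come, the transition state is late.

For the height of the climb, the calculation offers a barrier in electronic energy above the complex of the two partners at ωB97M-V/def2-TZVP//B3LYP-D3(BJ)/def2-SVP in the gas phase that comes to 97.8 kcal/mol. Beside it stands a barrier in electronic energy above the complex of the two partners at B3LYP-D3(BJ)/def2-SVP in the gas phase that comes to 92.7 kcal/mol. The blind forecast of 72.0 kcal/mol for the barrier in electronic energy above the complex of the two partners at B3LYP-D3(BJ)/def2-SVP in the gas phase came out 20.7 kcal/mol too low.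

In what order do the bonds go? Along the path N7-H7 changes before C3-C1. And the two bonds at C3? C3-C1 reaches half of its change at 49% of the stretch of the path in which the bonds change, and C3-C5 reaches half of its change at 55% of that stretch. The blind forecast that C3-C5 would change before C3-C1 along the path has the numbers leaning against it: they put C3-C1 ahead, though not by enough on every measure for a firm call. On the shape of the path: the forecast that the path would run in two stages does not hold: the path runs in one stage.

On the far side of the top, look again at H7-C9 and C3-C1. At 99% of the stretch of the path in which the bonds change the electronic energy at B3LYP-D3(BJ)/def2-SVP in the gas phase is 48.8 kcal/mol above the complex of the two partners, with H7-C9 at 1.09 Å (bond order 0.93), C3-C1 at 1.71 Å (0.97), N7-H7 at 2.04 Å (0.03), C3-C5 at 2.20 Å (0.09). The point at 99% of that stretch is not the path's end: its energy stands 54.6 kcal/mol above the minimum at the product end of the path. The calculation closes with a -5.8 kcal/mol reaction energy in electronic energy between the minima at the two ends of the path at B3LYP-D3(BJ)/def2-SVP in the gas phase.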